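On the left of `C/[N:4]=[C:2](\c1ccccc1Cl)[O:6][c:1]1ccccc1>>C[N:4]([C:2](c1ccccc1Cl)=[O:6])[c:1]1ccccc1`, a methyl group sits on N4, a phenyl ring with a chlorine on the ring carbon next to its point of attachment sits on C2, and a plain phenyl ring is bonded through its ring carbon C1 to O6.

As drawn, from left to right, this step is a Chapman rearrangement.

How are the reacting atoms joined in the starting molecule? They form a chain in the order C1, O6, C2, N4. C1 and O6 share a single bond, O6 and C2 share a single bond, and C2 and N4 share a double bond. C1 and N4 stand at the two ends of this chain and have no bond between them.

Does anything enter or leave? Nothing does. Both sides hold the same atoms, so the two structures are isomers. Neither carries a formal charge, and one molecule stands on each side of the arrow.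

Which bonds change? At the oxygen end, C1-O6 breaks. At the nitrogen end, C1-N4 forms, in the same step. Between these two, O6-C2 rises to a double bond, and C2-N4 drops to a single bond. The methyl group stays on N4, the chlorine-bearing ring stays on C2, and the chlorine stays on its ring carbon.

What is new in the product? In `C[N:4]([C:2](=[O:6])c1ccccc1Cl)[c:1]1ccccc1`, the new bond joins the plain phenyl ring to nitrogen through C1, and the new double bond makes O6 a carbonyl oxygen on C2. N4 now bears the methyl group, the phenyl ring and C2, all by single bonds, so the product is an amide.

Counted from the reactant at its lowest located minimum; in this class one molecule passes through the saddle point; all at B3LYP-D3(BJ)/def2-SVP in the gas phase, the geometries and harmonic frequencies too.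

Vibrations keep half a quantum each even at absolute zero: the zero-point energy; its change on the way to the saddle point goes into the barrier.

A correction of -1.5 kcal/mol leads from 40.9 kcal/mol in electronic energy to 39.4 kcal/mol with zero-point energy.

127 reactions counted for the class: a median correction of -1.7 kcal/mol, four in five between -1.9 kcal/mol and -1.4 kcal/mol.

For a further reaction of the class: its electronic barrier less 1.7 kcal/mol, margin 0.3 kcal/mol: enough in at least four of five counted reactions.

Here: 40.9 kcal/mol less 1.7 kcal/mol leaves 39.2 kcal/mol, against 39.4 kcal/mol computed: 0.2 kcal/mol apart, inside the margin.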